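I start with what is drawn. The diene `[CH2:1]=[CH:10][C:6](=[CH2:5])Cl` carries a chlorine on C6, an inner carbon, and its ends C1 and C5 are plain methylene groups. The partner `C[N:3](C)/[CH:8]=[CH:2]/C=O` has a dimethylamino group on C8, through N3, and an aldehyde group on C2. C1-C2 forms and C5-C8 forms. That gives `CN(C)[C@H]1CC(Cl)=CC[C@@H]1C=O`, a ring of six carbons with the amino and aldehyde groups on neighbouring carbons.

How high is the barrier? The forecaster reasoned that the amino group pushes into the alkene while the aldehyde pulls, and that this should dull the alkene as a partner for the diene. It reasoned that the chlorine would do nothing much to help. The forecaster concluded that the two partners are poorly suited and expected a barrier above that of an activated cycloaddition. For the reaction energy, the forecaster expected a strong release from two pi bonds turning into two sigma bonds. It thought that the lost conjugation and the two neighbouring substituents would trim that release.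

Now I need a convention: what follows is electronic energy at ωB97M-V/def2-TZVP on geometries from B3LYP-D3(BJ)/def2-SVP in the gas phase wherever nothing else is named, with each barrier counted from the separated molecules. This step's numbers are for its endo transition state. At the saddle point I find a 26.3 kcal/mol barrier in electronic energy above the separated molecules at ωB97M-V/def2-TZVP//B3LYP-D3(BJ)/def2-SVP in the gas phase. The blind forecast of 26.0 kcal/mol for the barrier in electronic energy above the separated molecules at ωB97M-V/def2-TZVP//B3LYP-D3(BJ)/def2-SVP in the gas phase came out 0.3 kcal/mol too low, which counts as a hit. For the whole step the calculation gives a reaction energy in electronic energy between the separate, relaxed molecules of the two sides at ωB97M-V/def2-TZVP//B3LYP-D3(BJ)/def2-SVP in the gas phase that comes to -34.0 kcal/mol. On this second quantity, the blind forecast of -32.0 kcal/mol for the reaction energy in electronic energy between the separate, relaxed molecules of the two sides at ωB97M-V/def2-TZVP//B3LYP-D3(BJ)/def2-SVP in the gas phase came out 2.0 kcal/mol too high, which counts as a hit.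

Next, the kind of energy. Zero-point energy is the vibrational energy that a molecule keeps even in its lowest state. With it included I get a 27.6 kcal/mol barrier in electronic energy with zero-point energy above the separated molecules at ωB97M-V/def2-TZVP//B3LYP-D3(BJ)/def2-SVP in the gas phase. The enthalpy step is next: going from electronic energy to enthalpy at B3LYP-D3(BJ)/def2-SVP in the gas phase moves the barrier, counted from the separated molecules, by 0.5 kcal/mol, which counts as about the same. Then free energy: going from electronic energy to free energy (harmonic, 1 atm) at B3LYP-D3(BJ)/def2-SVP in the gas phase raises the barrier, counted from the separated molecules, by 15.2 kcal/mol. I change the treatment of the low modes and reach a 41.9 kcal/mol barrier in free energy (low modes after Grimme, 1 atm) above the separated molecules at ωB97M-V/def2-TZVP//B3LYP-D3(BJ)/def2-SVP in the gas phase. I change the standard state in the harmonic treatment and reach a 39.6 kcal/mol barrier in free energy (harmonic, 1 M) above the separated molecules at ωB97M-V/def2-TZVP//B3LYP-D3(BJ)/def2-SVP in the gas phase.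

Last, the starting point of the count. The two partners can form a complex, and from there the same saddle point means a 29.6 kcal/mol barrier in electronic energy above the complex of the two partners at ωB97M-V/def2-TZVP//B3LYP-D3(BJ)/def2-SVP in the gas phase.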